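How far along its path does the saddle point lie for `[CH:7]#[N+:5][NH-:3].C[C:8]#[C:4]CO>>C[c:8]1[nH:3][n:5][cH:7][c:4]1CO`, and does this step go with its class?

Start with the bonds that have to be made: C7-C4 forms and N3-C8 forms, and no bond breaks as drawn. The bonds already present have their part as well: C7-N5 and C4-C8 are drawn as triple bonds on the left, and on the right both stand as bonds of a ring. The link between N5 and N3 stays in place.

Now let us take the two molecules one at a time. `[CH:7]#[N+:5][NH-:3]` is a chain of three heavy atoms. C7 carries one hydrogen and is triply bonded to N5, N5 carries a formal positive charge and no hydrogen, and N3 carries a formal negative charge and one hydrogen. The second molecule, `C[C:8]#[C:4]CO`, is an alkyne that bears an alcohol group, with C8 and C4 as the two carbons of its triple bond.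

As drawn, from left to right, this step is a 1,3-dipolar cycloaddition of a nitrile imine to an alkyne.

Let us read the step across the two partners. The two ends of the chain are the atoms that take up the alkyne carbons: C7 joins C4, and N3 joins C8. N5, the middle atom, gains no new partner.

Now look at what sits on the reacting atoms. C8 bears a methyl group and C4 bears a hydroxymethyl group, so each alkyne carbon carries a carbon substituent and neither carries a hydrogen. The hydroxyl oxygen stands beyond a methylene carbon from C4, and none of its bonds is among those that change.

The product, `C[c:8]1[nH:3][n:5][cH:7][c:4]1CO`, is a pyrazole whose ring runs from C8 through N3, N5, C7 and C4 back to C8. In it the methyl group on C8 stands beside N3, which keeps its hydrogen, and the hydroxymethyl group on C4 stands beside C7, which keeps its hydrogen too. At the saddle point the reacting atoms form a ring of five atoms. How far have C7-C4 and N3-C8 come at that point?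

How far a bond has come means the share that it has made of its change in Wiberg bond order between the path's two ends; energies are electronic, at B3LYP-D3(BJ)/def2-SVP, in the gas phase, counted from the complex of the two partners. 15.9 kcal/mol is the barrier, -100.7 kcal/mol the reaction energy. At the saddle point C7-C4 measures 2.31 Å (bond order 0.23) and N3-C8 measures 2.44 Å (bond order 0.19). The 149 steps of its class, computed alike, have a median of 15% for how far the two forming bonds have come at the saddle point, and eight of ten lie between 13% and 17%; here it is 16% on the mean: this step lies at the upper edge of that span, within a point of its end. Up to a reaction energy of -107.9 kcal/mol, their median, these steps make up the more downhill half, with saddle points at a median of 14%; the other half at 16%: 2 points apart, the more downhill half the less far along, but step by step the tie is weak (a correlation of +0.44 between reaction energy and progress; under +0.50): in this class the two halves do not part clearly; this step is of the less downhill half. Beside two other classes computed alike, from the most downhill on, each with its median reaction energy and the median of how far the bonds have come at its saddle points: this step's own class, 149 steps: -107.9 kcal/mol, 15%; 43 steps of the kind a retro-Diels-Alder loss of an alkene from a bicyclooctadiene to an arene: -10.3 kcal/mol, 50%; 333 steps of the kind a cheletropic loss of carbon monoxide from a cyclic ketone to a diene: +28.4 kcal/mol, 58%. Eight of ten or more of the steps of this step's class keep within 2 points of its median; allow for as much on a next step of the class.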